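`C[N:9]1[C:8](=[O:1])[C:3](=O)[CH:7]=[C:5]1c1cc(F)cc(F)c1`

Start with the groups, as you can read them off the drawing: a methyl group stands on N9, a phenyl ring with two fluorine atoms stands on C5, O1 is double-bonded to C8, and a second oxygen is double-bonded to C3. Here is the whole step: `C[N:9]1[C:8](=[O:1])[C:3](=O)[CH:7]=[C:5]1c1cc(F)cc(F)c1>>C/[N:9]=[C:5](\c1cc(F)cc(F)c1)[CH:7]=[C:3]=O.[C-:8]#[O+:1]`. The step drawn here, read from left to right, is a loss of carbon monoxide from a pyrrole-2,3-dione to an imidoylketene.

What do you have on the left? You have one molecule, built on a five-membered ring of one nitrogen and four carbons. Follow that ring from N9 through C8, C3, C7 and C5 back to N9. C8 and C3 are neighbours, each with its carbonyl oxygen, while C7 bears the one ring hydrogen and is double-bonded to C5.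

Which bonds are gone on the right? N9-C8 breaks and C8-C3 breaks, and the ring is open. Which bonds are new? No two atoms that are apart on the left are bonded to each other on the right.

What do you have on the right, then? You have two molecules. One is the open-chain imidoylketene, in which N9-C5 rises to a double bond, C7-C5 drops to a single bond and C3-C7 rises to a double bond. C3 now has two double bonds, one to C7 and one to its oxygen, and N9 has just two neighbours, the methyl carbon and C5. The other is carbon monoxide, made of C8 and O1 alone: C8-O1, double on the left, is triple on the right, with a formal negative charge on C8 and a formal positive charge on O1.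

Reaction energies are differences between the separate, relaxed molecules of the two sides; all energies are electronic energies in the gas phase; both levels are run on one set of geometries, from B3LYP-D3(BJ)/def2-SVP. From B3LYP/def2-SVP to B3LYP-D3(BJ)/def2-SVP this step's reaction energy goes from 37.4 kcal/mol to 40.8 kcal/mol; that is a shift of +3.4 kcal/mol. Among the 226 steps counted for this class, the shift has a median of +3.9 kcal/mol, eight of ten from +3.4 kcal/mol to +4.2 kcal/mol; among those counted, this step lies at the lower end of that span. For a further step in this class, the reaction energy at B3LYP-D3(BJ)/def2-SVP is estimated as the one at B3LYP/def2-SVP plus 3.9 kcal/mol, allowing 0.5 kcal/mol (how far that span reaches from its median); the margin tells how well the one level can stand in for the other in this class, not how accurate either is. This step by the rule: 37.4 kcal/mol plus 3.9 kcal/mol comes to 41.3 kcal/mol, against 40.8 kcal/mol at B3LYP-D3(BJ)/def2-SVP; the two values lie 0.5 kcal/mol apart, inside the margin. B3LYP-D3(BJ)/def2-SVP puts this step's reaction energy too high: on the same geometries ωB97M-V/def2-TZVP gives +29.8 kcal/mol.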